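`C[C@:6]1([C:1](=O)C(F)(F)F)[CH:3]=[CH:2][CH:8]=[CH:4]1`

C1-C3 and C1-C6 are the two bonds at stake in `C[C@:6]1([C:1](=O)C(F)(F)F)[CH:3]=[CH:2][CH:8]=[CH:4]1>>C[C:6]1=[CH:4][CH:8]=[CH:2][C@@H:3]1[C:1](=O)C(F)(F)F`.

The step drawn here, read from left to right, is a [1,5]-sigmatropic shift of an acyl group around a cyclopentadiene ring.

What does the reactant hold? Its ring has five carbons, in the order C6, C3, C2, C8, C4. C6 is the one ring atom with no double bond, and it has four carbon neighbours: C3 and C4 in the ring, a methyl group outside it, and C1. C1 is the carbonyl carbon of the acyl group, and it bears the oxygen and the trifluoromethyl group. Each of C3, C2, C8 and C4 bears one hydrogen. The two double bonds of the ring are C3-C2 and C8-C4, and the single bond C2-C8 links them.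

Where does the acyl group go? C1-C6 breaks and C1-C3 forms, so the group passes from C6 to C3. These two atoms are neighbours in the ring, joined by a single bond in both structures. The five-membered ring stays whole, and C1 keeps its oxygen and its trifluoromethyl group.

What does this do to the double bonds? C3-C2 drops to a single bond, and so does C8-C4. C6-C4 rises to a double bond, and so does C2-C8.

What is new in the product, `C[C:6]1=[CH:4][CH:8]=[CH:2][C@@H:3]1[C:1](=O)C(F)(F)F`? C3 is now the ring atom with no double bond, and it bears its hydrogen and the acyl group, which makes four different groups on that carbon. C6 now bears the methyl group as its one substituent outside the ring.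

Geometries from B3LYP-D3(BJ)/def2-SVP; on them electronic energies in the gas phase, barriers from the reactant at its lowest located minimum.

This step's barrier is 20.9 kcal/mol at B3LYP/def2-SVP and 21.4 kcal/mol at B3LYP-D3(BJ)/def2-SVP: it moves by +0.5 kcal/mol.

Eight of ten of the 136 steps of its class computed alike show a move between -0.3 kcal/mol and +1.2 kcal/mol, with a median of +0.4 kcal/mol: this step lies inside that span.

The class's median move, +0.4 kcal/mol, is small: what counts on a next step of this class computed alike is the allowance: the barrier at B3LYP/def2-SVP with the median added came within 0.8 kcal/mol of the barrier at B3LYP-D3(BJ)/def2-SVP in eight of ten or more of these steps.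

This step's own sum, 21.3 kcal/mol, misses its barrier at B3LYP-D3(BJ)/def2-SVP by 0.1 kcal/mol: within the allowance; without the median added the miss is 0.5 kcal/mol; this step is one of the 136 steps counted.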